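`O=c1o[cH:3][cH:8][cH:7][c:9]1C(F)(F)F.OC[C:4]#[CH:1]>>O=C1O[C@H:3]2[CH:8]=[CH:7][C@:9]1(C(F)(F)F)[C:4](CO)=[CH:1]2`

`O=c1o[cH:3][cH:8][cH:7][c:9]1F.OC[C:4]#[CH:1]>>O=C1O[C@H:3]2[CH:8]=[CH:7][C@:9]1(F)[C:4](CO)=[CH:1]2`

The pair shown is made of two reactions of a single class: each time, from left to right as drawn, a Diels-Alder reaction of a 2-pyrone with an alkyne.

The single change between the two structures is the group on C9: the trifluoromethyl member carries a trifluoromethyl group there, the fluoro member a fluorine atom. On the left-hand side of each reaction stand two separate molecules. One is the pyrone, a six-membered ring made up of the ring oxygen, the carbonyl carbon, C3, C8, C7 and C9. The other is the alkyne, whose C1 bears hydrogen and whose C4 bears the hydroxymethyl group. On the right-hand side stands one molecule, a bicyclic system with C3 and C9 as its bridgeheads, joined by three bridges of two atoms each: the ring oxygen with the carbonyl carbon, C8 with C7, and C1 with C4.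

In both members, the right-hand side has two bonds that the left-hand side has not: C9-C4 and C3-C1. No bond is lost outright in either drawing. Within the pyrone ring, C9-C7 drops to a single bond, C8-C3 drops to a single bond, and C7-C8 rises to a double bond. C4-C1, a triple bond on the left, is a double bond on the right.

The changed group sits on C9 on both sides, directly on an atom whose bonds change. On the left, C9 is a ring carbon bonded to the group, C7 and the carbonyl carbon; on the right, it is a bridgehead that bears the group and the new bond to C4.

Reactants and products keep the structures optimised at B3LYP-D3(BJ)/def2-SVP, at whichever level their energy is computed; both reaction energies are defined alike: the difference between the separate, relaxed molecules of the two sides, with the left-hand side subtracted; the reaction energies compared are electronic ones, for the gas phase; a difference of 1.0 kcal/mol or less is too close to call; above that, the lower reaction energy is the more negative or less positive one.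

Taken at B3LYP-D3(BJ)/def2-SVP, the reaction energy is -39.8 kcal/mol in the trifluoromethyl member's case and -41.1 kcal/mol in the fluoro member's; the two differ by 1.3 kcal/mol, with the fluoro member the lower.

The trifluoromethyl member has a reaction energy of -40.6 kcal/mol at ωB97M-V/def2-TZVP, the fluoro member one of -42.6 kcal/mol: the fluoro member is lower in reaction energy by 2.0 kcal/mol.

The difference, the fluoro member's reaction energy less the trifluoromethyl member's, is itself a reaction energy: that of a formal exchange, the fluoro member's reaction run forwards and the trifluoromethyl member's run backwards.

As the level changes, the trifluoromethyl member's reaction energy shifts by -0.8 kcal/mol, the fluoro member's by -1.5 kcal/mol: the difference goes from -1.3 kcal/mol to -2.0 kcal/mol, a change of 0.7 kcal/mol.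

For 550 counted pairs from 320 reactions of the class, by size, reaction energies shift by 2.0 kcal/mol in the median and differences change by 0.4 kcal/mol; eight in ten differences change by no more than 0.9 kcal/mol; ranking is possible at B3LYP-D3(BJ)/def2-SVP for 430 pairs: at ωB97M-V/def2-TZVP the ranking comes out the same in 405, opposite in none, too close to call in 25; the pairs counted for the class include this pair.

In the case of one more pair from this class, no correction is applied: the difference at B3LYP-D3(BJ)/def2-SVP is taken over at ωB97M-V/def2-TZVP, and eight times out of ten that misses by 0.9 kcal/mol or less; in 405 of the 430 ranked pairs the lower member stays the same; one reaction energy alone shifts by 2.0 kcal/mol in the median, at least double the 0.4 kcal/mol of a difference; the 0.9 kcal/mol reflects how the differences scatter, not how accurate either level is.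

The rule, applied to this pair, misses by 0.7 kcal/mol, within the 0.9 kcal/mol allowed; the fluoro member stays the lower member, at B3LYP-D3(BJ)/def2-SVP and at ωB97M-V/def2-TZVP.

How often such an estimate holds was counted on some computed cases of the class; for further cases it may hold less often.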